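Take the reaction as drawn, and read off the groups on its reacting atoms: `C[C@H:7](Oc1ccccc1)/[CH:1]=[CH:2]\[CH:9]=[CH2:5]>>C/[C:7](Oc1ccccc1)=[CH:1]/[CH:2]=[CH:9]\[CH3:5]`. The step drawn here, read from left to right, is a [1,5]-sigmatropic hydrogen shift.

What does C7 carry? Four things: a methyl group, a phenoxy group bound through its oxygen, the hydrogen H7, and C1. Those are four different substituents, and C7 is drawn as a stereocentre. What stands next to it? C1 opens a conjugated diene: C1 is double-bonded to C2, C2 is singly bonded to C9, and C9 is double-bonded to C5. C1, C2 and C9 bear one hydrogen each, and C5 is a methylene end with two. The C1-C2 double bond is drawn cis, with C7 and C9 on the same side of it. The diene has no substituent of its own beyond C7.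

Which atoms take part? Count along the chain: C7, C1, C2, C9 and C5, five carbons, with H7 at one end of it in the reactant and at the other end in the product. Which bonds change? The H7-C7 bond breaks and the H7-C5 bond forms. Along the carbon chain, C7-C1 rises to a double bond and C2-C9 rises to a double bond. C1-C2 drops to a single bond and C9-C5 drops to a single bond. The phenyl ring, the oxygen and the methyl group on C7 have no bond on this list.

What is new in `[CH3:5]/[CH:9]=[CH:2]\[CH:1]=[C:7](\C)Oc1ccccc1`? C7 now bears no hydrogen and holds its methyl group and its oxygen on a double bond, so the stereocentre is gone. C5 is now a methyl end, and the new C2-C9 double bond is drawn cis.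

B3LYP-D3(BJ)/def2-SVP, gas phase, for energies, geometries and harmonic frequencies alike; in this class one molecule passes through the saddle point, and both barriers count from the reactant at its lowest located minimum. Vibrations keep half a quantum each even at absolute zero: the zero-point energy; its change on the way to the saddle point goes into the barrier. A correction of -3.2 kcal/mol leads from 35.9 kcal/mol in electronic energy to 32.7 kcal/mol with zero-point energy. Four in five of 610 counted reactions of the class show a correction from -3.5 kcal/mol to -2.4 kcal/mol, median -3.0 kcal/mol. For a further reaction of the class: its electronic barrier less 3.0 kcal/mol, margin 0.6 kcal/mol: enough in at least four of five counted reactions. What the median correction gives here, 32.9 kcal/mol, misses the computed 32.7 kcal/mol by 0.2 kcal/mol: inside the margin.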